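I start with what both reactions share. Each begins from a four-membered ring carrying a ketone and two methoxy groups. I write the ethyl case out: `CC[C@@H:3]1[C:4](=O)[C:7](OC)=[C:9]1OC>>CC/[CH:3]=[C:9](\OC)[C:7](OC)=[C:4]=O`. Now the cyclopropyl case: `CO[C:7]1=[C:9](OC)[C@H:3](C2CC2)[C:4]1=O>>CO[C:7](/[C:9](OC)=[CH:3]/C1CC1)=[C:4]=O`.

I read the bonds off the drawings. C4-C3 breaks, and that opens the ring. C4-C7 rises to a double bond. C9-C3 rises to a double bond. C7-C9 drops to a single bond. C4 ends up with double bonds to C7 and to its oxygen. The methoxy groups stay on C7 and C9 throughout. I am committed to that picture for both reactions, with the chain open at the end.

One thing differs: the group on C3. It is ethyl in one member and cyclopropyl in the other. The three-membered ring of the cyclopropyl group is drawn intact on both sides. C3 loses its bond to C4 and carries the varied group itself. The change therefore sits directly on a reacting atom, with nothing in between.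

That leaves three questions. What does this swap do to the barrier? How far has the breaking bond gone at each transition state? Where does each step end?

The barrier comes first, and I fix my terms for it. Unless something else is named, an energy here is an electronic energy at ωB97M-V/def2-TZVP on geometries from B3LYP-D3(BJ)/def2-SVP in the gas phase and a barrier is counted from the minimum at the reactant end of the path. Going through the pair, the calculation tells me that going from the cyclopropyl member to the ethyl member raises the barrier in electronic energy above the minimum at the reactant end of the path at ωB97M-V/def2-TZVP//B3LYP-D3(BJ)/def2-SVP in the gas phase by 1.3 kcal/mol, from 29.8 kcal/mol to 31.1 kcal/mol.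

Now I look at each transition state. The bond to ask about is C4-C3, the one attached to the carbon that carries the varied group. I need a scale for it: bond orders are Wiberg bond orders in the IAO basis, at B3LYP-D3(BJ)/def2-SVP. How far has C4-C3 travelled in each member? The share of its change in bond order that C4-C3 has made at the transition state of the cyclopropyl member, 65%, and that at the transition state of the ethyl member, 65%, are about the same.

Where do these saddle points sit along the path? In the calculation, the transition state is late in both members.

Next I go to the far end of the path. How do the two open chains compare with their rings? For that step, The reaction energy in electronic energy between the minima at the two ends of the path at ωB97M-V/def2-TZVP//B3LYP-D3(BJ)/def2-SVP in the gas phase for the cyclopropyl member, 18.6 kcal/mol, is lower than that for the ethyl member, 19.9 kcal/mol.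

One pair remains to read, from the geometry's own energies. There I find a barrier for the ethyl member of 27.3 kcal/mol in electronic energy above the minimum at the reactant end of the path at B3LYP-D3(BJ)/def2-SVP in the gas phase. Beside it stands a barrier for the cyclopropyl member of 25.3 kcal/mol in electronic energy above the minimum at the reactant end of the path at B3LYP-D3(BJ)/def2-SVP in the gas phase.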